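In `CC/[CH:7]=[CH:5]/C=O` the double bond between C7 and C5 carries an ethyl group on C7 and an aldehyde group on C5. The oxygen partner, `C[C:8](=[O:1])[O:2][OH:9]`, has O9 at the end of its peroxide unit, bonded to O2 and H9, and a methyl group on the carbonyl carbon C8. In the second member, `FC(F)(F)[C:8](=[O:1])[O:2][OH:9]`, a trifluoromethyl group stands on C8, and everything else stays the same. The methyl member is drawn as `CC/[CH:7]=[CH:5]/C=O.C[C:8](=[O:1])[O:2][OH:9]>>CC[C@H:7]1[C@H:5](C=O)[O:9]1.C[C:8]([OH:1])=[O:2]`. Reading the two sides, C7-O9 and C5-O9 form, O9-O2 and O9-H9 break, and H9-O1 forms, leaving an epoxide ring and a carboxylic acid. The varied group therefore sits on C8, next to O1 and O2, at a remove from O9, C5 and C7.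

The forecaster pictured an electrophilic transfer of O9 to an alkene deactivated by the aldehyde group. It reasoned that a trifluoromethyl group on C8 would weaken the O9-O2 bond and leave O9 poorer in electrons. It also expected that group to stabilize the carboxylate-like charge developing on O1 and O2. A methyl group was thought to do the opposite. The forecaster concluded that the trifluoromethyl member would have the lower barrier, and it guessed the size of the gap.

The level is ωB97M-V/def2-TZVP//B3LYP-D3(BJ)/def2-SVP in the gas phase and the energies are given in electronic energy, unless something else is named; a barrier is counted from the separated molecules. On the order of the two members, the blind forecast that the trifluoromethyl member would have the lower barrier holds: the barrier in electronic energy above the separated molecules at ωB97M-V/def2-TZVP//B3LYP-D3(BJ)/def2-SVP in the gas phase for the methyl member, 26.2 kcal/mol, is higher than that for the trifluoromethyl member, 20.4 kcal/mol. The blind forecast of 4.0 kcal/mol for the gap by which the trifluoromethyl member would lie below the other, both barriers taken in electronic energy above the separated molecules at ωB97M-V/def2-TZVP//B3LYP-D3(BJ)/def2-SVP in the gas phase, came out 1.8 kcal/mol too small, which counts as a hit. From one member to the other, the barrier in electronic energy above the separated molecules at ωB97M-V/def2-TZVP//B3LYP-D3(BJ)/def2-SVP in the gas phase of the methyl member lies 5.8 kcal/mol above that of the trifluoromethyl member.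

The two transition states can now be read bond by bond, and bond orders are Wiberg bond orders in the IAO basis, at B3LYP-D3(BJ)/def2-SVP. The transition state is early in both members. Take O9-H9, the bond that gives up its hydrogen: the share of its change in bond order that O9-H9 has made at the transition state of the methyl member, 14%, is larger than that at the transition state of the trifluoromethyl member, 8%. Then comes C7-O9, the new bond at the carbon with the ethyl group: the share of its change in bond order that C7-O9 has made at the transition state of the methyl member, 43%, is larger than that at the transition state of the trifluoromethyl member, 34%. For the remaining bonds, the two members are about the same in the mean share of their change in bond order that the several forming and breaking bonds have made, the share of its change in bond order that C5-O9 has made, the share of its change in bond order that H9-O1 has made, the share of its change in bond order that O9-O2 has made and the synchronicity, all at the transition state.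

Within each member the bonds can be set against one another. O9-O2 and C7-O9 are about equally far along at the transition state of the methyl member, and at the transition state of the methyl member, O9-O2 is further along than H9-O1. O9-O2 is further along than H9-O1 at the transition state of the trifluoromethyl member, and at the transition state of the trifluoromethyl member, C7-O9 is further along than O9-H9.

For the overall step, the reaction energy in electronic energy between the separate, relaxed molecules of the two sides at ωB97M-V/def2-TZVP//B3LYP-D3(BJ)/def2-SVP in the gas phase for the methyl member, -47.2 kcal/mol, is higher than that for the trifluoromethyl member, -50.6 kcal/mol. A second pair of barriers stands beside the first: the barrier in electronic energy above the separated molecules at B3LYP-D3(BJ)/def2-SVP in the gas phase for the trifluoromethyl member, 9.0 kcal/mol, is lower than that for the methyl member, 13.5 kcal/mol.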